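Read the groups at the reacting atoms straight off the drawing: `N#C[C:7]#[N+:5][O-:8].COC(=O)[C:1]1=[CH:9]CCC1=O>>COC(=O)[C@@:1]12C(=O)CC[C@@H:9]1[C:7](C#N)=[N:5][O:8]2`. As drawn, from left to right, this step is a 1,3-dipolar cycloaddition of a nitrile oxide to an alkene. In the nitrile oxide, `N#C[C:7]#[N+:5][O-:8]`, C7 bears a cyano group on one side and a triple bond to N5 on the other. N5 carries the formal positive charge and is bonded to O8, which carries the formal negative charge. C7 has no hydrogen, and the cyano group is its only substituent. The alkene, `COC(=O)[C:1]1=[CH:9]CCC1=O`, is a five-membered ring ketone with its double bond in the ring, between C1 and C9. C1 bears a methyl ester group and is also bonded to the ring ketone carbon, which places two carbonyl groups directly on this alkene carbon. C9 bears one hydrogen and a ring methylene, and that methylene leads through a second methylene to the ketone carbon. C1 has no hydrogen. Two bonds form: C7-C9 joins the carbon of the nitrile oxide to the alkene carbon with the hydrogen, and O8-C1 joins the oxygen to the alkene carbon with the ester group. C7-N5 drops to a double bond, and C9-C1 drops to a single bond. At the saddle point the reacting atoms form a ring of five atoms. The product has a new ring through C1, O8, N5, C7 and C9, which shares C9-C1 with the original carbon ring. C1 now bears O8, C9 now bears C7, both are stereocentres as drawn, and the formal charges are gone. On geometries from B3LYP-D3(BJ)/def2-SVP throughout: electronic energies in the gas phase, with barriers from the separated molecules. Between M06-2X/def2-TZVP and ωB97M-V/def2-TZVP this step's barrier moves by -3.6 kcal/mol: from 16.5 kcal/mol to 12.9 kcal/mol. Of its class 1,453 steps are computed alike: for them that move has a median of -3.1 kcal/mol, and eight of ten lie between -3.7 kcal/mol and -2.2 kcal/mol: this step lies inside that span. The barrier at M06-2X/def2-TZVP with the class's median added came within 0.9 kcal/mol of the barrier at ωB97M-V/def2-TZVP in eight of ten or more of these steps: allow for as much on a next step of the class. Tried on this step: 13.4 kcal/mol expected, 12.9 kcal/mol found at ωB97M-V/def2-TZVP: off by 0.5 kcal/mol, inside the allowance.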